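`O=[N+]([O-])c1cccc(N2[CH2:4][CH:1]=[CH:8][CH2:3]2)c1`

Before any number, what do the structures themselves show? C4 and C3 are ring carbons, each bonded to the ring nitrogen and each bearing two hydrogens, among them H4 on C4 and H3 on C3. C1 and C8 stand next to them and share a double bond. The ring has five atoms. The nitrogen carries a benzene ring with a nitro group in the meta position.

The step to examine is `O=[N+]([O-])c1cccc(N2[CH2:4][CH:1]=[CH:8][CH2:3]2)c1>>O=[N+]([O-])c1cccc(-n2[cH:4][cH:1][cH:8][cH:3]2)c1.[H][H]`. As drawn, from left to right, this step is a loss of dihydrogen from a five-membered ring (a 1,4-elimination across the ring). In the drawing, H4-C4 and C3-H3 break and H4-H3 forms. C4-C1 and C8-C3 rise to a double bond, and C1-C8 drops to a single bond.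

How high should the climb be? The forecaster reasoned that H4-C4 and C3-H3 would be largely broken in a cramped arrangement before H4-H3 had formed. It reasoned that no acid-base help from a heteroatom would be on hand. The forecaster judged that the aryl group on nitrogen would offer little help at the saddle point. It thought the meta nitro group should raise the barrier slightly.

And where should the step end? The forecaster expected the forming aromatic ring to be the main driving force. It reasoned that trading H4-C4 and C3-H3 for H4-H3 and one additional pi bond would offset that. The forecaster concluded that a nitrogen ring would gain less than a benzene ring, and that the aryl group would trim the gain further. It expected a step that runs downhill in electronic energy.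

What must be fixed before a number means anything? Energies are given in electronic energy at ωB97M-V/def2-TZVP//B3LYP-D3(BJ)/def2-SVP in the gas phase and a barrier is counted from the reactant at its lowest located minimum, unless something else is named. For the climb from `O=[N+]([O-])c1cccc(N2CC=CC2)c1`, the calculation arrives at a barrier that comes to 56.8 kcal/mol in electronic energy above the reactant at its lowest located minimum at ωB97M-V/def2-TZVP//B3LYP-D3(BJ)/def2-SVP in the gas phase. The blind forecast of 42.0 kcal/mol for the barrier in electronic energy above the reactant at its lowest located minimum at ωB97M-V/def2-TZVP//B3LYP-D3(BJ)/def2-SVP in the gas phase was 14.8 kcal/mol too low.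

From which point is that climb counted? The minimum at the reactant end of the path offers a second starting point, and from it the calculation has a barrier that comes to 56.8 kcal/mol in electronic energy above the minimum at the reactant end of the path at ωB97M-V/def2-TZVP//B3LYP-D3(BJ)/def2-SVP in the gas phase.

What does a change of method do? Level after level on the same structures (the saddle point and the minima on both sides, from B3LYP-D3(BJ)/def2-SVP), the barrier in electronic energy above the reactant at its lowest located minimum in the gas phase reads 55.8 kcal/mol at B3LYP-D3(BJ)/def2-SVP, 55.5 kcal/mol at PBE0-D3(BJ)/def2-SVP, 59.4 kcal/mol at ωB97X-D/def2-SVP, 58.9 kcal/mol at ωB97X-D/def2-TZVP and 56.8 kcal/mol at ωB97M-V/def2-TZVP. Each departure from the level of the geometries needs its own check. The first comparison is plain: with B3LYP-D3(BJ)/def2-SVP as the reference, PBE0-D3(BJ)/def2-SVP//B3LYP-D3(BJ)/def2-SVP moves the barrier, counted from the reactant at its lowest located minimum, by no more than 0.3 kcal/mol, in electronic energy in the gas phase: the two values count as about the same. The second is this: with B3LYP-D3(BJ)/def2-SVP as the reference, ωB97X-D/def2-SVP//B3LYP-D3(BJ)/def2-SVP gives a barrier, counted from the reactant at its lowest located minimum, that is 3.6 kcal/mol higher, in electronic energy in the gas phase. The third uses the wider basis: with B3LYP-D3(BJ)/def2-SVP as the reference, ωB97X-D/def2-TZVP//B3LYP-D3(BJ)/def2-SVP gives a barrier, counted from the reactant at its lowest located minimum, that is 3.1 kcal/mol higher, in electronic energy in the gas phase.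

Can a surrounding medium move the saddle point relative to the reactant? Four continuum treatments test that. The barrier, counted from the reactant at its lowest located minimum, moves by 0.4 kcal/mol on the way from the gas phase into a conductor-like polarizable continuum model of acetonitrile, at B3LYP-D3(BJ)/def2-SVP, in electronic energy: the two values count as about the same. Next, the barrier, counted from the reactant at its lowest located minimum, moves by 0.2 kcal/mol on the way from the gas phase into the SMD (solvation model based on density) continuum model of acetonitrile, at B3LYP-D3(BJ)/def2-SVP, in electronic energy: the two values count as about the same. Turning to the other solvent, the barrier, counted from the reactant at its lowest located minimum, moves by 0.2 kcal/mol on the way from the gas phase into a conductor-like polarizable continuum model of toluene, at B3LYP-D3(BJ)/def2-SVP, in electronic energy: the two values count as about the same. Finally, the barrier, counted from the reactant at its lowest located minimum, moves by 0.3 kcal/mol on the way from the gas phase into the SMD (solvation model based on density) continuum model of toluene, at B3LYP-D3(BJ)/def2-SVP, in electronic energy: the two values count as about the same.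

Where does the step lead? The path ends at a reaction energy of 11.7 kcal/mol in electronic energy between the minima at the two ends of the path at ωB97M-V/def2-TZVP//B3LYP-D3(BJ)/def2-SVP in the gas phase. The path also has a reaction energy of 11.7 kcal/mol in electronic energy between the minima at the two ends of the path at B3LYP-D3(BJ)/def2-SVP in the gas phase. The separated molecules show a reaction energy of 13.2 kcal/mol in electronic energy between the separate, relaxed molecules of the two sides at ωB97M-V/def2-TZVP//B3LYP-D3(BJ)/def2-SVP in the gas phase. The blind forecast of -8.0 kcal/mol for the reaction energy in electronic energy between the separate, relaxed molecules of the two sides at ωB97M-V/def2-TZVP//B3LYP-D3(BJ)/def2-SVP in the gas phase was 21.2 kcal/mol too low.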